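`C1CC1[N+:9](=[CH2:2])[O-:8].N#CC[C:7]#[CH:3]>>N#CC[C:7]1=[CH:3][CH2:2][N:9](C2CC2)[O:8]1`

`C1CC1[N+:9](=[CH2:2])[O-:8].FC(F)[C:7]#[CH:3]>>FC(F)[C:7]1=[CH:3][CH2:2][N:9](C2CC2)[O:8]1`

Read from left to right, both reactions drawn here are of one class: each is a 1,3-dipolar cycloaddition of a nitrone to an alkyne.

The single change between the two structures is the group on C7: the cyanomethyl member carries a methylene bearing a cyano group there, and the difluoromethyl member carries a carbon bearing two fluorine atoms and one hydrogen. In each member the alkyne is terminal, with C3 as its unsubstituted end and C7 as its substituted end. The nitrone is the same molecule in both: its methylene end C2 is double-bonded to N9, which carries the formal positive charge and a cyclopropyl group, and O8 on N9 carries the formal negative charge. Two new bonds form, C2-C3 and O8-C7, and no connection between atoms breaks. C2-N9 drops to a single bond, and C3-C7, a triple bond in the alkyne, is a double bond in the product. The changed group sits directly on C7, a reacting atom that acquires a new bond to O8. Each product is a neutral five-membered ring of O8, C7, C3, C2 and N9, with the cyclopropyl group on N9 and the cyanomethyl or difluoromethyl group on C7.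

The level B3LYP-D3(BJ)/def2-SVP and the gas phase hold for every barrier here; either member's barrier starts from the separated molecules; no structure is optimised anew for the other kind of energy: geometries and harmonic frequencies are those of B3LYP-D3(BJ)/def2-SVP; gaps of 1.0 kcal/mol or less are left uncalled; the free energies are for 298.15 K, each molecule taken as an ideal gas at 1 atm; the free energy, unlike the electronic energy, counts that two separate molecules give up free motion to reach one saddle point. In electronic energy the calculation gives 5.4 kcal/mol for the cyanomethyl member and 3.3 kcal/mol for the difluoromethyl member, a gap of 2.1 kcal/mol with the difluoromethyl member as the lower. In free energy, the cyanomethyl member has a barrier of 18.8 kcal/mol and the difluoromethyl member one of 17.0 kcal/mol: the difluoromethyl member has the lower one, by 1.8 kcal/mol. The change from electronic energy to free energy moves the cyanomethyl member's barrier by +13.4 kcal/mol and the difluoromethyl member's by +13.7 kcal/mol; with its sign, as the difluoromethyl member's barrier less the cyanomethyl member's, the gap reads -2.1 kcal/mol and then -1.8 kcal/mol: a move of 0.3 kcal/mol. Over 264 counted pairs, made of 272 reactions of this class, a single barrier moves by a median of 13.4 kcal/mol, the gap of a pair by a median of 0.5 kcal/mol, signs left aside; eight of ten gaps keep within 0.9 kcal/mol; of the 181 pairs whose gap is called in electronic energy, the order is kept in free energy by 162, turned round by none and too close to call for 19; this pair is among those counted. With a further pair of the class in view, carry the gap over from electronic energy to free energy unchanged and allow 0.9 kcal/mol, which covers eight cases of ten; a barrier by itself moves by 13.4 kcal/mol in the median, at least twice as far as a gap (0.5 kcal/mol); the 0.9 kcal/mol comes from the spread of the gaps' moves and holds nothing of the error of the harmonic treatment. Worked on this pair: a move of 0.3 kcal/mol, within the 0.9 kcal/mol that eight of ten keep; and the order stands: the lower barrier is the difluoromethyl member's in electronic energy and in free energy.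

How often such an estimate holds was counted on some computed cases of the class; for further cases it may hold less often.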